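Where along its path does the saddle point of `CN1[CH2:5][C:4](C(C)(C)C)=[C:8](C)[CH2:1]1>>Cn1[cH:5][c:4](C(C)(C)C)[c:8](C)[cH:1]1.[H][H]` lie, and how does that position stand among the steps of its class? H5-H1 has to be made, and H5-C5 and C1-H1 have to be broken. As drawn, from left to right, this step is a loss of dihydrogen from a five-membered ring (a 1,4-elimination across the ring).

The reactant is `CN1[CH2:5][C:4](C(C)(C)C)=[C:8](C)[CH2:1]1`. Its five-membered ring runs from the ring nitrogen through C5, C4 and C8 to C1 and back to the nitrogen. The nitrogen bears a methyl group and stays bonded to both C5 and C1 in this step. C5 and C1 are methylene carbons: C5 holds H5 and one further hydrogen, and C1 holds H1 and one further hydrogen. The double bond drawn in the reactant is C4-C8, on the side of the ring opposite the nitrogen. C4 bears a tert-butyl group, C8 bears a methyl group, and neither of these two carbons carries a hydrogen. The two carbons that give up hydrogen differ in what stands next to them: C5 is bonded to the carbon with the tert-butyl group, C1 to the carbon with the methyl group, and each is bonded to the nitrogen with its methyl group.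

The products are `Cn1[cH:5][c:4](C(C)(C)C)[c:8](C)[cH:1]1` and `[H][H]`. The ring compound is a pyrrole: it has the same five ring atoms and the same three substituents in their places, and C5 and C1 each keep one hydrogen. H5 and H1 start on two different carbons and leave as one molecule. In the ring of the product, written with alternating bonds, C5-C4 and C8-C1 gain double-bond character and C4-C8 drops to a single bond. The path followed down from the saddle point to both ends joins this reactant to these products. How far have H5-H1, H5-C5 and C1-H1 come at that saddle point?

A bond's progress is the share made of its change in Wiberg bond order from end to end of the path; the energies, electronic, in the gas phase, at B3LYP-D3(BJ)/def2-SVP, count from the minimum at the reactant end of the path. 44.9 kcal/mol is the barrier, +3.0 kcal/mol the reaction energy. At the saddle point H5-H1 measures 1.12 Å (bond order 0.39), H5-C5 measures 1.51 Å (bond order 0.48) and C1-H1 measures 1.50 Å (bond order 0.48). 45%: so far, on the mean, the three forming and breaking bonds have come at the saddle point; over 189 steps of the class, computed alike, the median is 47%, and the middle eight tenths run from 45% to 55%: this step lies at the lower edge of that span, within a point of its end. Of these steps the half with a reaction energy of +10.5 kcal/mol or under has its saddle points at a median of 45%, the other half at 48%: in this class the bonds have come less far at the saddle points of the less uphill steps; this step is of the less uphill half. Three classes computed alike, in the order of their median reaction energies, each with that median and with the median of how far the bonds have come at its saddle points: 69 steps of the kind a 1,3-dipolar cycloaddition of a nitrile oxide to a nitrile: -52.6 kcal/mol, 21%; 66 steps of the kind a 1,3-dipolar cycloaddition of a diazo compound to an imine: -14.9 kcal/mol, 37%; this step's own class, 189 steps: +10.5 kcal/mol, 47%. On a next step of this step's class allow for 8 points to either side of the class's median: eight of ten or more of its steps lie within that; less far the less uphill that next step is.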